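What happens to the atoms in this reaction, and how far does its barrier depend on the kind of calculation behind it?

Let us begin with the groups on the reacting atoms, as drawn in `CC[C:6](C)=[N+:8]=[N-:2].C[C:1]#[C:9]c1ncco1>>CC[C@@:6]1(C)[N:8]=[N:2][C:9](c2ncco2)=[C:1]1C`. In the diazo compound `CC[C:6](C)=[N+:8]=[N-:2]`, C6 carries a methyl group and an ethyl group and is double-bonded to N8, which bears the positive formal charge, while the terminal nitrogen N2 bears the negative one. In the alkyne `C[C:1]#[C:9]c1ncco1`, the triple bond joins C1, which carries a methyl group, to C9, which carries an oxazole ring, attached through the ring carbon between its oxygen and its nitrogen.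

The step drawn here, read from left to right, is a 1,3-dipolar cycloaddition of a diazo compound to an alkyne.

Two bonds form: C6-C1 and N2-C9. C6-N8 drops to a single bond, and C1-C9, a triple bond in the alkyne, is a double bond in the product `CC[C@@:6]1(C)[N:8]=[N:2][C:9](c2ncco2)=[C:1]1C`. The new ring has five atoms: C6 bears the methyl and ethyl groups beside its bonds to N8 and C1, C1 bears its methyl group, and C9 bears the oxazole ring.

Geometries from B3LYP-D3(BJ)/def2-SVP; on them electronic energies in the gas phase, barriers from the complex of the two partners.

From M06-2X/def2-TZVP to ωB97M-V/def2-TZVP this step's barrier goes from 18.4 kcal/mol to 17.0 kcal/mol: by -1.4 kcal/mol.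

Computed alike, 54 steps of its class show a median move of -1.5 kcal/mol; between -2.1 kcal/mol and -1.1 kcal/mol fall eight of ten moves: this step lies inside that span.

Take what M06-2X/def2-TZVP gives for the barrier of a next step computed alike, add the class's median, and the result estimates the ωB97M-V/def2-TZVP barrier within an allowance of 0.6 kcal/mol: eight of ten or more of the steps counted came within the allowance.

Taken as it is, this step's barrier at M06-2X/def2-TZVP misses the one at ωB97M-V/def2-TZVP by 1.4 kcal/mol; the sum with the median is 16.9 kcal/mol, 0.1 kcal/mol the distance left: within the allowance.

This step is not among the 54 steps counted.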